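`O/[CH:4]=[CH:7]\[CH3:8].CC1(N)[N:3]=[CH:6]1`

The ring of atoms in which the bonds change has six members at the saddle point, C4, C7, C8, H8, N3 and C6, and they belong to the reaction `O/[CH:4]=[CH:7]\[CH3:8].CC1(N)[N:3]=[CH:6]1>>CC1(N)[NH:3][CH:6]1[CH:4](O)[CH:7]=[CH2:8]`. The class of this step gathers steps that start from two molecules, drawn from a public data set and recomputed at one level, in each of which, as here, a carbon-carbon bond forms, a hydrogen-nitrogen bond forms, a carbon-hydrogen bond breaks, a carbon-carbon single bond becomes a double bond, a carbon-carbon double bond becomes a single bond and a carbon-nitrogen double bond becomes a single bond. For the class it counts which bonds change and which of them share an atom, nothing else in the molecules; no member has more than 10 non-hydrogen atoms.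

One molecule, `[CH3:8]/[CH:7]=[CH:4]\O`, is an enol with a chain of three carbons. C4 carries the hydroxyl group and one hydrogen and is double-bonded to C7, which carries one hydrogen of its own. C7 is joined to C8, a methyl carbon, and H8 is one of the three hydrogens on C8. The other molecule, `CC1(N)[CH:6]=[N:3]1`, is a three-membered ring made of N3, C6 and one unlabelled carbon. N3 is double-bonded to C6, C6 carries one hydrogen, and the unlabelled ring carbon carries a methyl group and an amino group.

C6-C4 forms, and this joins the two molecules through carbon. C8-H8 breaks and N3-H8 forms. C4-C7 drops to a single bond, C8-C7 rises to a double bond and C6-N3 drops to a single bond. New in the product, `[CH2:8]=[CH:7][CH:4](O)[CH:6]1[NH:3]C1(C)N`, are a saturated three-membered ring with hydrogen on N3 and, on C6, a chain in which C4 bears the hydroxyl group and a vinyl group.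

Measured from the separated molecules, the two barriers share one level, B3LYP-D3(BJ)/def2-SVP, which also gave geometries and harmonic frequencies; each gas counts as ideal, 1 atm, 298.15 K; in this class two molecules meet at the saddle point. To the electronic barrier are added the changes in zero-point energy and thermal enthalpy and the entropy term, which is minus the temperature times the change in entropy. In free energy the barrier of this step reads 30.6 kcal/mol, in electronic energy 16.9 kcal/mol: they differ by the correction, +13.7 kcal/mol. The entropy term alone comes to +15.3 kcal/mol: at the saddle point two molecules move as one unit, and free motion has turned into vibration. In the 34 steps counted for this class the median correction is +11.7 kcal/mol, four in five from +10.7 kcal/mol to +12.2 kcal/mol; this step's correction lies over that range. An estimate for a further step of the class: its electronic barrier and 11.7 kcal/mol on top, give or take 1.0 kcal/mol; at least four counted steps in five bear that out. Checked on this step itself: 28.6 kcal/mol from the rule, 30.6 kcal/mol from the calculation, a distance of 2.0 kcal/mol, outside the margin. B3LYP-D3(BJ)/def2-SVP puts this step's electronic barrier too low: on the same geometries ωB97M-V/def2-TZVP gives 27.3 kcal/mol.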